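Start with the drawing: `O=[N+]([O-])c1ccc([N:4]=[N+:3]=[N-:7])cc1.N#C/[CH:1]=[CH:6]\C#N>>N#C[C@H:1]1[N:4](c2ccc([N+](=O)[O-])cc2)[N:3]=[N:7][C@H:6]1C#N`. Which groups sit on the reacting atoms? C1 and C6, the two alkene carbons, each carry a cyano group. N4, at one end of the azide, carries a 4-nitrophenyl group, N7 at the other end carries no group, and N3 stands between them. N4-C1 and N7-C6 are the two new bonds, so a ring of five atoms closes.

Now make the one change: put `COc1ccc([N:4]=[N+:3]=[N-:7])cc1` in the place of `[N-:7]=[N+:3]=[N:4]c1ccc([N+](=O)[O-])cc1`, and leave the alkene `N#C/C=C\C#N` alone. The aryl ring is bonded directly to N4, an atom that gains a bond. The nitro or methoxy group stands across that ring, para to N4.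

What would you forecast from that alone? The forecaster reasoned that two cyano groups make the alkene very electron-poor. It reasoned that the filled orbital of the azide should then govern the barrier. It expected a methoxy group to push density through the ring onto N4 and to make the azide a better nucleophile. It expected a nitro group to pull density away from N4 and to lower the filled orbital of the azide. It expected the 4-methoxyphenyl member to have the lower barrier, and it guessed the size of the gap.

The setting, unless another is named: electronic energy, ωB97M-V/def2-TZVP//B3LYP-D3(BJ)/def2-SVP, the gas phase, with a barrier measured from the separated molecules. The blind forecast that the 4-methoxyphenyl member would have the lower barrier holds: the barrier in electronic energy above the separated molecules at ωB97M-V/def2-TZVP//B3LYP-D3(BJ)/def2-SVP in the gas phase for the 4-nitrophenyl member, 20.0 kcal/mol, is higher than that for the 4-methoxyphenyl member, 16.4 kcal/mol. On the size of the gap: the blind forecast of 2.5 kcal/mol for the gap by which the 4-methoxyphenyl member would lie below the other, both barriers taken in electronic energy above the separated molecules at ωB97M-V/def2-TZVP//B3LYP-D3(BJ)/def2-SVP in the gas phase, came out 1.1 kcal/mol too small, which counts as a hit. From member to member, the barrier in electronic energy above the separated molecules at ωB97M-V/def2-TZVP//B3LYP-D3(BJ)/def2-SVP in the gas phase of the 4-nitrophenyl member lies 3.6 kcal/mol above that of the 4-methoxyphenyl member.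

Now you look at the transition states. The aryl ring sits on N4. The bond to ask about is N4-C1, and beside it N7-C6 at the other end of the azide. How long are they at the saddle point? N4-C1 at the transition state of the 4-nitrophenyl member, 2.06 Å, and N7-C6, 2.03 Å, are about the same. And with the methoxy group on the ring? N4-C1 at the transition state of the 4-methoxyphenyl member, 2.07 Å, is longer than N7-C6, 2.02 Å.

You also want to know how far each bond has come. Bond orders are Wiberg bond orders in the IAO basis, at B3LYP-D3(BJ)/def2-SVP. Put the two members side by side, and the two members are about the same in the N4-C1 distance, the N7-C6 distance, the share of its change in bond order that N4-C1 has made and the share of its change in bond order that N7-C6 has made, all at the transition state. Where on the path do they stand? The transition state is central in both members.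

And where does the step end? The reaction energy in electronic energy between the separate, relaxed molecules of the two sides at ωB97M-V/def2-TZVP//B3LYP-D3(BJ)/def2-SVP in the gas phase for the 4-nitrophenyl member, -19.3 kcal/mol, is higher than that for the 4-methoxyphenyl member, -20.6 kcal/mol. A final look at the two barriers: the barrier in electronic energy above the separated molecules at B3LYP-D3(BJ)/def2-SVP in the gas phase for the 4-nitrophenyl member, 15.4 kcal/mol, is higher than that for the 4-methoxyphenyl member, 12.1 kcal/mol.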